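The forecaster thought of a migration on seeing the structures. The starting molecule is `[H]/[N:9]=[C:2](/C)[C:8](=[O:1])[NH:3]O` and the product is `C[C:2]([NH:9][NH:3]O)=[C:8]=[O:1]`. As drawn, the nitrogen N3, which bears the hydroxyl group, is attached to the carbonyl carbon C8 in the reactant and to the nitrogen N9 in the product. N3-C8 breaks and N3-N9 forms. The atoms N3, C8, C2 and N9 make up a ring of four at the transition state, and the methyl group stays on C2 throughout.

What would somebody who sees only this say about the height of the barrier? The forecaster reasoned that a shift through so tight a ring would be geometrically awkward and electronically disfavoured. It reasoned that the lone pair of N3 would have to swing toward a nitrogen carrying a lone pair of its own, and that the repulsion between them should make the new bond sluggish to form. The forecaster held that the bond to be given up should be a strong one, supported by conjugation with O1, and that this support would be gone in the product. The forecaster concluded that the climb should be a costly one.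

And where on the path would the saddle point lie? The forecaster judged that the product should lie above the reactant in energy, and it reasoned that the transition state would therefore look like the product. It expected N3-C8 to be considerably stretched there, and it expected N3-N9 to be largely made.

The geometry is the thing to settle at the start. How long are the two bonds when the ring is at its tightest? The calculation gives N3-N9 at 1.79 Å and N3-C8 at 1.58 Å at the transition state. To judge these lengths one needs the end points. For the bond that is given up, the calculation gives N3-C8 measuring 1.36 Å at the reactant end of the path. For the bond that is made, it gives N3-N9 measuring 1.40 Å at the product end of the path.

Lengths alone do not say how far a bond has changed, so bond orders have to be asked for, and a convention must be fixed: the bond orders are of Wiberg's kind, in the IAO basis and the charges are IAO charges, at B3LYP-D3(BJ)/def2-SVP. The calculation gives a bond order of 0.65 for N3-N9 at the transition state and a bond order of 0.77 for N3-C8. Put as progress, N3-N9 has made 61% of its change in bond order, while N3-C8 has made 37% of its change in bond order. As for the sequence, along the path N3-C8 lags behind N3-N9. For the pair as a whole, on average the two forming and breaking bonds stand at 49% of their change in bond order at the transition state. What of the rest of the skeleton? The calculation gives a bond order of 1.36 for C8-C2, a bond order of 1.67 for C8-O1 and a bond order of 1.18 for C2-N9. Is there a resting point on the way? According to the calculation, the path runs in one stage.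

Now the energy, and with it the need to say what kind of energy is meant: what follows is electronic energy at ωB97M-V/def2-TZVP on geometries from B3LYP-D3(BJ)/def2-SVP in the gas phase wherever nothing else is named, with each barrier counted from the minimum at the reactant end of the path. The calculation gives an 80.9 kcal/mol barrier in electronic energy above the minimum at the reactant end of the path at ωB97M-V/def2-TZVP//B3LYP-D3(BJ)/def2-SVP in the gas phase. For the two ends of the path it gives a reaction energy of 41.3 kcal/mol in electronic energy between the minima at the two ends of the path at ωB97M-V/def2-TZVP//B3LYP-D3(BJ)/def2-SVP in the gas phase.

What remains is to go through the items one by one. On the height: the blind forecast of 55.0 kcal/mol for the barrier in electronic energy above the minimum at the reactant end of the path at ωB97M-V/def2-TZVP//B3LYP-D3(BJ)/def2-SVP in the gas phase came out 25.9 kcal/mol too low. On the bond being made: the blind forecast of 1.75 Å for N3-N9 at the transition state came out 0.04 Å too short, which counts as a hit. On the bond being given up: the forecast of 1.95 Å for N3-C8 came out 0.37 Å too long. On the place of the saddle point along the path: the blind forecast that the transition state would be late does not hold: the saddle point is central.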